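What has to be made and what has to be broken, bond by bond, in `n1cc(ccc1Cl)/[CH:5]=[CH:4]/S(c1ccccc1Cl)(=O)=O.o1[cH:9][cH:2][cH:1][cH:8]1>>O1[C@H:9]2[C@@H:5](c3ccc(Cl)nc3)[C@H:4](S(c3ccccc3Cl)(=O)=O)[C@@H:8]1[CH:1]=[CH:2]2`? C5-C9 and C4-C8 form, and no bond breaks. As drawn, C4-C5 turns into a single bond, C9-C2 turns into a single bond, C1-C8 falls to a single bond, and C2-C1 becomes a double bond.

As drawn, the step is a Diels-Alder reaction. The coordinates and energies were taken from OrbMol v2, a neural network potential. The potential aims to copy ωB97M-V/def2-TZVPD. A small network trained on similar steps at the potential's target DFT level corrected geometries and energies alike.

Next, the groups on the reacting atoms. C4 carries the sulfonyl group with its chlorophenyl ring, and C5 carries the chloropyridine ring. In the furan, C8 and C9 are the two carbons bonded to oxygen, and in the product that oxygen bridges them. The two alkene carbons therefore bear different groups. Are the two new bonds equally long at the saddle point? C5-C9 in the transition state, 2.14 Å, is longer than C4-C8, 2.10 Å. The new bonds of the product show C5-C9 at 1.57 Å at the path's product end and C4-C8 measuring 1.56 Å in the path's last minimum.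

A length is only one measure of a bond, and the next thing to ask for is how much bonding each contact carries. GFN2-xTB yielded both the charges and the Wiberg bond orders. The calculation shows a C5-C9 bond order of 0.34 at the saddle point and a C4-C8 bond order of 0.37. Among the bonds drawn double in the reactants, the saddle point has a C4-C5 bond order of 1.43, a C9-C2 bond order of 1.32 and a C1-C8 bond order of 1.30. For the bond drawn single in the furan, it has a C2-C1 bond order of 1.55.

Does charge pass between the two molecules, and in which direction? The furan has given up electron density at the saddle point, and the substrate has taken up electron density at the saddle point.

The energies remain to be established. For what comes next, values are gas-phase electronic energy, measured from the separated molecules. How high is the climb? This step has an activation barrier of 15.6 kcal/mol. And how do the two sides compare? The computation returns a reaction energy of -17.2 kcal/mol between the isolated, relaxed molecules of the two sides. The path was followed from a single initial conformer. The sulfonyl group on the alkene lies under the diene (endo), and the other approach is not told here.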